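`CCC[C:5]#[N+:3][S-:8].C1CC1[CH:7]=[CH2:9]>>CCC[C:5]1=[N:3][S:8][C@@H:7](C2CC2)[CH2:9]1`

`CCC[C:5]#[N+:3][S-:8].c1coc([CH:7]=[CH2:9])c1>>CCC[C:5]1=[N:3][S:8][C@@H:7](c2ccco2)[CH2:9]1`

Each of the two reactions drawn here, read from left to right, is a 1,3-dipolar cycloaddition of a nitrile sulfide to an alkene.

Same in both: one partner is the nitrile sulfide, with a propyl chain on C5, C5 triple-bonded to N3, and N3 bonded to S8. It carries a formal positive charge on N3 and a formal negative charge on S8. The other partner is an alkene with one substituent, C7 double-bonded to C9, and C9 is a methylene end. In both reactions two bonds form: C5-C9 forms and S8-C7 forms. No bond breaks outright as drawn. C5-N3 drops to a double bond, and C9-C7 drops to a single bond.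

The one changed group sits directly on C7, a reacting atom that picks up the new bond to S8. In the cyclopropyl member it is a three-membered carbon ring, joined through one of its carbons. In the 2-furyl member it is a five-membered ring of four carbons and one oxygen, joined through the carbon next to that oxygen.

Each product contains a new five-membered ring, with sulfur bonded to nitrogen inside it. There, C7 is a stereocentre, drawn as one configuration, and still bears the cyclopropyl or 2-furyl group.

No lower barrier is named where the two lie within 1.0 kcal/mol; the geometries come from the gas phase for both media; a barrier means, for both members, the height above the separated molecules; the numbers compared are electronic energies at B3LYP-D3(BJ)/def2-SVP.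

The cyclopropyl member's barrier stands at 4.2 kcal/mol and the 2-furyl member's at 2.0 kcal/mol in the gas phase, a gap of 2.2 kcal/mol with the 2-furyl member as the lower.

In a conductor-like polarizable continuum model of toluene, the cyclopropyl member has a barrier of 5.7 kcal/mol and the 2-furyl member one of 3.6 kcal/mol; between the two lies a gap of 2.1 kcal/mol, the 2-furyl member being the lower.

Set against the gas phase, the conductor-like model of toluene moves the cyclopropyl member's barrier by +1.5 kcal/mol and the 2-furyl member's by +1.6 kcal/mol; with its sign, as the 2-furyl member's barrier less the cyclopropyl member's, the gap reads -2.2 kcal/mol and then -2.1 kcal/mol: a move of 0.1 kcal/mol.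

Across 522 counted pairs of 364 reactions in this class, a single barrier moves by a median of 1.5 kcal/mol, the gap of a pair by a median of 0.3 kcal/mol, signs left aside; eight of ten gaps keep within 0.6 kcal/mol; among the 284 pairs with a called gap in the gas phase the order is the same in the conductor-like model of toluene for 258, the other way round for none and too close to call for 26; the count holds this pair too.

With a further pair of the class in view, what the gap is in the gas phase serves as the estimate in the conductor-like model of toluene, and 0.6 kcal/mol is what eight of ten keep within; against a gap's 0.3 kcal/mol, a barrier's own median move is 1.5 kcal/mol: twice as much or more; what is counted is how the change of medium carries through a pair, not the error of the continuum model.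

Worked on this pair: a move of 0.1 kcal/mol, within the 0.6 kcal/mol that eight of ten keep; and the order stands: the lower barrier is the 2-furyl member's in the gas phase and in the conductor-like model of toluene.

How often such an estimate holds was counted on some computed cases of the class; for further cases it may hold less often.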